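The ring to start from is `O=C1C=CC(=O)C(Br)=C1`, a six-membered ring with two carbonyl groups and two carbon-carbon double bonds between them. One double bond carries a hydrogen on each carbon. The other carries a hydrogen on one carbon and the bromine on its neighbour. Every alkene carbon sits next to a carbonyl carbon. The oxidant is `[O:7]=[C:9]([O:5][OH:3])C(F)(F)F`, a peroxyacid with a trifluoromethyl group on the carbonyl carbon C9 and the O3-H3 group at the outer end.

The fork is a matter of which double bond takes up O3. Path 1 reads `O=C1C=C(Br)C(=O)[CH:12]=[CH:2]1.FC(F)(F)[C:9](=[O:7])[O:5][OH:3]>>O=C1C=C(Br)C(=O)[C@@H:12]2[C@H:2]1[O:3]2.FC(F)(F)[C:9]([OH:7])=[O:5]`. Here the ring is labelled `O=C1C=C(Br)C(=O)[CH:12]=[CH:2]1`, and the bonds C2-O3 and C12-O3 form on the double bond that has two hydrogens. Path 2 reads `O=C1C=CC(=O)[CH:1]=[C:4]1Br.FC(F)(F)[C:9](=[O:7])[O:5][OH:3]>>O=C1C=CC(=O)[C@@H:1]2[C@@:4]1(Br)[O:3]2.FC(F)(F)[C:9]([OH:7])=[O:5]`. There the ring is labelled `O=C1C=CC(=O)[CH:1]=[C:4]1Br`, C4 is the carbon with the bromine, and the bonds C4-O3 and C1-O3 form. On the peroxyacid side both paths do the same job: O3-O5 breaks, O3-H3 breaks, and H3-O7 forms, which leaves `O=C(O)C(F)(F)F` next to the epoxide.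

The forecaster reasoned that the peroxyacid oxygen seeks electrons and that both double bonds should be poor partners for it. It reasoned that bromine on an alkene carbon would pull electron density away and would give back too small an amount through its lone pairs. The forecaster thought that the bromine would also stand in the way of the incoming oxidant at the very carbon that has to bond to oxygen. The forecaster expected that path 1 would have the lower barrier.

A word on the energies: unless something else is named, an energy here is an electronic energy at ωB97M-V/def2-TZVP on geometries from B3LYP-D3(BJ)/def2-SVP in the gas phase, and a barrier is counted from the separated molecules. On the question of the two barriers, the blind forecast that path 1 would have the lower barrier does not hold: the barrier in electronic energy above the separated molecules at ωB97M-V/def2-TZVP//B3LYP-D3(BJ)/def2-SVP in the gas phase on path 2, 26.5 kcal/mol, and that on path 1, 27.0 kcal/mol, are about the same. As a gap, the barrier in electronic energy above the separated molecules at ωB97M-V/def2-TZVP//B3LYP-D3(BJ)/def2-SVP in the gas phase of path 1 and that of path 2 lie 0.5 kcal/mol apart, which counts as about the same. For the choice between the two double bonds, path 2 and path 1 lie too close to name a winner. The products tell the same kind of tale, as the reaction energy in electronic energy between the separate, relaxed molecules of the two sides at ωB97M-V/def2-TZVP//B3LYP-D3(BJ)/def2-SVP in the gas phase on path 2, -46.8 kcal/mol, and that on path 1, -47.1 kcal/mol, are about the same.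

What do the two saddle points look like? For any talk of progress, the bond orders are of Wiberg's kind, in the IAO basis, at B3LYP-D3(BJ)/def2-SVP. As to position on the way from reactants to products, the transition state is early in both paths. In several respects the two geometries coincide: the two paths are about the same in the O3-H3 distance, the O3-O5 distance and the mean share of their change in bond order that the several forming and breaking bonds have made, all at the transition state.

Now path 1 by itself. The optimised saddle point has C2-O3 at 1.97 Å and C12-O3 at 2.05 Å and H3-O7 at 1.59 Å and O3-H3 at 1.02 Å and O3-O5 at 1.86 Å at the transition state of path 1. For the two new bonds to carbon, at the transition state of path 1, C2-O3 and C12-O3 are about equally far along. The hydrogen is the next thing to ask about. In the calculation C2-O3 is further along than H3-O7 at the transition state of path 1, and at the transition state of path 1, O3-H3 is less advanced than O3-O5. For the two bonds of the hydrogen itself, H3-O7 and O3-H3 are about equally far along at the transition state of path 1.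

Path 2 has the bromine on one of the two attacked carbons. Its saddle point shows C4-O3 at 2.22 Å and C1-O3 at 1.90 Å and H3-O7 at 1.64 Å and O3-H3 at 1.02 Å and O3-O5 at 1.86 Å at the transition state of path 2. Between the two ends of the double bond, at the transition state of path 2, C1-O3 is further along than C4-O3. Against the peroxide bond, at the transition state of path 2, C4-O3 is less advanced than O3-O5. The hydrogen transfer reads as follows: at the transition state of path 2, H3-O7 is less advanced than C1-O3, and at the transition state of path 2, O3-O5 is further along than O3-H3.

Set side by side, the paths differ in two listed respects. For the evenness of the bond changes, the synchronicity at the transition state of path 2, 0.67, is smaller than that at the transition state of path 1, 0.74. For the contact of the hydrogen with the carbonyl oxygen, H3-O7 at the transition state of path 2, 1.64 Å, is longer than that bond at the transition state of path 1, 1.59 Å.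

One further check is the energy at the level of the geometries themselves, where the barrier in electronic energy above the separated molecules at B3LYP-D3(BJ)/def2-SVP in the gas phase on path 1, 15.3 kcal/mol, is higher than that on path 2, 13.5 kcal/mol.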